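Which bonds between the labelled atoms have to be made and broken in `C/[N+:5]([O-:7])=[CH:3]/C1CC1.NC(=O)[CH:8]=[CH2:4]>>C[N:5]1[O:7][C@H:8](C(N)=O)[CH2:4][C@H:3]1C1CC1`, and what does the barrier of this step come to?

The step drawn here, read from left to right, is a 1,3-dipolar cycloaddition of a nitrone to an alkene.

No bond has to be broken outright, and two new bonds are made. C3-C4 forms between the carbon end of the nitrone and the methylene end of the alkene. O7-C8 forms between the oxygen of the nitrone and the alkene carbon that bears the carboxamide group. Two drawn double bonds give way: C3-N5 drops to a single bond, and C4-C8 drops to a single bond. N5-O7 is drawn as a single bond on both sides.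

In the nitrone `C/[N+:5]([O-:7])=[CH:3]/C1CC1`, N5 carries the formal positive charge and a methyl group, and O7 carries the formal negative charge. C3 bears one hydrogen and a cyclopropyl group, whose three-membered ring stands outside the bonds that change. In the alkene `NC(=O)[CH:8]=[CH2:4]`, C4 is a methylene end, and C8 bears one hydrogen and the carboxamide group.

At the transition state the reacting atoms form a ring of five atoms, and its shape is endo, with the carbonyl of the carboxamide group s-cis to the reacting C4-C8 double bond.

The product `C[N:5]1[O:7][C@H:8](C(N)=O)[CH2:4][C@H:3]1C1CC1` holds a new saturated five-membered ring, and both formal charges are gone. N5 still bears its methyl group, while C3 and C8 are now stereocentres, bearing the cyclopropyl group and the carboxamide group.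

Barriers from the separated molecules, in electronic energy, in the gas phase, on geometries optimised at B3LYP-D3(BJ)/def2-SVP.

From M06-2X/def2-TZVP to ωB97M-V/def2-TZVP this step's barrier goes from 9.8 kcal/mol to 8.4 kcal/mol: by -1.4 kcal/mol.

In its class, 299 steps computed alike, the same change comes to -0.7 kcal/mol in the median and to between -1.3 kcal/mol and -0.2 kcal/mol in eight of ten: this step lies under the lower end of that span.

In eight of ten or more of these steps the class's median, added to the barrier at M06-2X/def2-TZVP, gave the barrier at ωB97M-V/def2-TZVP to within 0.6 kcal/mol: on a next step of the class computed alike allow for that much.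

For this step the sum did not come within the allowance: 9.1 kcal/mol, 0.7 kcal/mol from its barrier at ωB97M-V/def2-TZVP.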